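What do the two reactants share? Both are amides of the same branched unsaturated acid, `[H]/N=C(/N)[NH:7][C:5](=O)[C:8](=C)C` and `C=[C:8](C)[C:5](=O)[NH:7]C(C)=O`. The carbonyl carbon C5 is bonded to the alkene carbon C8 on one side and to the nitrogen N7 on the other, and N7 bears the hydrogen H7.

Which bonds change? C8-H7 forms, N7-H7 breaks and C5-C8 breaks. The products are propene and an isocyanate that keeps N7 and C5. The reacting atoms form a ring of four atoms at the transition state.

What is varied? Only the group on N7, an atom that gives up its bond to H7. In one member it is a carbamimidoyl group, in the other an acetyl group. Both groups are attached to N7 through a carbon atom.

What would one expect from the structures alone? The forecaster reasoned that the transition state wants a nitrogen that gives up H7 readily and an isocyanate that is stabilised as it appears. It thought that a second carbonyl group on N7 would make the hydrogen acidic and would take up the lone pair of the nitrogen. The forecaster mistook the carbamimidoyl group, which is in fact an acceptor towards N7, for a strong donor that would bind H7 more tightly and would leave the isocyanate less stable. It also argued that contacts between the hydrogens of that group and the carbonyl oxygen would stabilise the reactant. The forecaster therefore expected the acetyl member to have the lower barrier, by a clear margin.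

How are the energies counted? Throughout, the level is B3LYP-D3/TZVP in the gas phase and the energies are given in electronic energy, unless something else is named; a barrier is counted from the reactant as the data set optimised it on its own. The energies are the RGD1 data set's own, at B3LYP-D3/TZVP; the set assigned each saddle point to its reaction with a trained classifier and reports no path followed from any of them at a DFT level; bond orders and charges are ours, at B3LYP-D3(BJ)/def2-SVP on the data set's geometries.

Which member has which barrier? The blind forecast that the acetyl member would have the lower barrier does not hold: the barrier in electronic energy at B3LYP-D3/TZVP in the gas phase (above the reactant as the data set optimised it on its own) for the carbamimidoyl member, 68.7 kcal/mol, is lower than that for the acetyl member, 78.1 kcal/mol. On the size of the gap, the blind forecast of 4.0 kcal/mol for the gap by which the acetyl member would lie below the other, both barriers taken in electronic energy at B3LYP-D3/TZVP in the gas phase (above the reactant as the data set optimised it on its own), came out 13.4 kcal/mol too large. Put as one difference, the barrier in electronic energy at B3LYP-D3/TZVP in the gas phase (above the reactant as the data set optimised it on its own) of the acetyl member lies 9.4 kcal/mol above that of the carbamimidoyl member.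

What does the bond at the varied atom look like? The group stands on N7. The bond to ask about is N7-H7, and the optimised structures say that N7-H7 at the transition state of the acetyl member, 1.51 Å, is shorter than that bond at the transition state of the carbamimidoyl member, 1.56 Å.

And the carbon-carbon bond next to it? In the computed geometries, C5-C8 at the transition state of the carbamimidoyl member, 1.69 Å, is shorter than that bond at the transition state of the acetyl member, 1.73 Å.

How far has each bond changed? Here by bond order is meant the Wiberg bond order in the IAO basis, at B3LYP-D3(BJ)/def2-SVP on the data set's geometries. Within each member, N7-H7 is further along than C5-C8 at the transition state of the carbamimidoyl member, and at the transition state of the acetyl member, N7-H7 is further along than C5-C8. For the bond to C8, at the transition state of the carbamimidoyl member, C5-C8 is less advanced than C8-H7.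

What remains alike? Across the pair, the two members are about the same in the C8-H7 distance, the share of its change in bond order that C8-H7 has made, the share of its change in bond order that N7-H7 has made and the share of its change in bond order that C5-C8 has made, all at the transition state. As to position, the transition state is central in both members.

What of the product side? By the calculation, the reaction energy in electronic energy at B3LYP-D3/TZVP in the gas phase (between the molecules of the two sides, each as the data set optimised it on its own) for the carbamimidoyl member, 12.1 kcal/mol, is lower than that for the acetyl member, 18.6 kcal/mol. At this level, and counting from each member's own reactant, the guess that the carbamimidoyl group would leave the isocyanate less stable does not hold.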